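`CC(C)(c1cccc(C(F)(F)F)c1)[C:7]#[CH:3].Cl[B:1](Cl)[Cl:4]`

Two bonds to make, C7-B1 and C3-Cl4, and one to break, B1-Cl4: you can read all three off `CC(C)(c1cccc(C(F)(F)F)c1)[C:7]#[CH:3].Cl[B:1](Cl)[Cl:4]>>CC(C)(c1cccc(C(F)(F)F)c1)/[C:7](=[CH:3]/[Cl:4])[B:1](Cl)Cl`. As drawn, from left to right, this step is a haloboration of an alkyne, boron and the halogen adding to one side over four centres. What are the two molecules? On the left you have an alkyne with its triple bond between C7 and C3. What does C3 carry? One hydrogen, and that is the open end of the alkyne. And C7? It carries a quaternary carbon. Count that carbon's four neighbours: C7, two methyl carbons and one carbon of a benzene ring. On this ring the trifluoromethyl group stands meta to the point of attachment. The second molecule is boron trichloride: B1 holds three chlorine atoms, and Cl4 is the one that leaves it. What is new on the right? C7 now bears B1 with its two remaining chlorines, C3 bears Cl4 beside its hydrogen, and C7-C3, triple on the left, is drawn double. Which way round? B1 and Cl4 stand cis across that double bond, and the quaternary carbon stands cis to the hydrogen on C3. Counted from the separated molecules: electronic energies, gas phase, geometries from B3LYP-D3(BJ)/def2-SVP throughout. From B3LYP/def2-SVP to B3LYP-D3(BJ)/def2-SVP this step's barrier goes from 25.5 kcal/mol to 13.9 kcal/mol: by -11.6 kcal/mol. The moves of 87 steps computed alike in its class have the median -8.4 kcal/mol; eight of ten are found in the span from -11.2 kcal/mol to -6.3 kcal/mol: this step lies under the lower end of that span. The class's median added to the barrier at B3LYP/def2-SVP estimates the barrier at B3LYP-D3(BJ)/def2-SVP for a next step computed alike, 2.8 kcal/mol being the allowance: among the steps counted the allowance covered eight of ten or more. The bare distance between this step's two barriers is 11.6 kcal/mol; after the median is added the sum, 17.1 kcal/mol, stands 3.2 kcal/mol away, outside the allowance. This step belongs to the 87 steps counted.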